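How do I think through this step, `C(c1c(Cl)cc(-c2[cH:1][cH:7]n(n2)C[C@H](C)Nc2nc(ccn2)Cl)cc1)#N.[CH3:6]>>c1c(Cl)nc(nc1)N[C@H](CN1[C@@H:7]([CH:1]C(=N1)c1ccc(C#N)c(c1)Cl)[CH3:6])C`?

Begin with the neighbours of the reacting atoms. The ring has five members, two of them adjacent nitrogens. C7 carries one hydrogen and is bonded to the ring nitrogen that bears the side chain. C1, the other ring neighbour of C7, also carries one hydrogen and is bonded to the ring carbon that bears the aryl group with its cyano group and chlorine. C6 is the carbon of the methyl radical, with three hydrogens on it.

The step is an attack of a small carbon radical at a carbon of a five-membered aromatic ring.

Now compare the two sides as drawn. C7-C6 forms, and the ring bond C7-C1 turns into a single bond. In the product, C7 bears hydrogen, the new methyl group, the ring nitrogen and C1, while C1 is drawn as the radical carbon.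

That leaves two questions about the transition state: how long is the forming bond there, and how long is the ring bond? The optimised saddle point has C7-C6 measuring 2.17 Å at the saddle and C7-C1 measuring 1.40 Å at the saddle point. For comparison, the ring bond appears as C7-C1 measuring 1.37 Å at the start of the path and C7-C1 measuring 1.49 Å at the path's end. The new bond shows C7-C6 at 1.53 Å at the product end.

How large is the barrier, and where does the step finish? For the energies, counting starts at the separate molecules, with gas-phase electronic energy. The source of both energies and geometries is the neural network potential OrbMol v2. The addition of the methyl radical at C7 has an 8.9 kcal/mol barrier. On the product side stands a -18.8 kcal/mol reaction energy between the separated, relaxed molecules of the two sides. One initial conformer stands behind the barrier. The potential imitates ωB97M-V with def2-TZVPD. To match DFT on steps of this kind, the energy of the separated reactants was raised by four tenths of a kcal/mol.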